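How high is the barrier for this reaction, `[CH:9](=[CH:2]\c1cccc(NC(c2cc(C)ccc2)=O)c1)/C(c1nc2c([nH]1)cccc2)=O.C1[CH:7]=[CH:1][CH:5]=[CH:6]1>>[C@@H:2]1([C@H:6]2C[C@@H:7]([C@@H:9]1C(c1[nH]c3ccccc3n1)=O)[CH:1]=[CH:5]2)c1cc(NC(c2cc(ccc2)C)=O)ccc1`, and how long are the new bonds at its transition state?

The forecaster reasoned that the cyclopentadiene would act as an electron-rich diene and that the alkene of the enone would act as the dienophile. The forecaster had the structures, the bonds that change, the method and what was asked, and no number. Let us follow its thinking patiently, beginning with the barrier. It reasoned that the benzimidazole ring would make the acyl group strongly electron-withdrawing. That should lower the acceptor orbital of the alkene and bring the barrier down. The forecaster reasoned that the aryl group on C2 would work the other way, since the alkene would lose its conjugation with that ring on reaction. It expected a somewhat higher barrier than for a simple vinyl ketone. The forecaster expected dispersion contact between the partners to bring the value down further.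

Then it turned to the lengths. The forecaster expected the two new bonds to differ at the transition state. It reasoned that polarisation by the ketone would place the electrophilic character on the far alkene carbon, so that C2-C6 should be the shorter bond. It reasoned that C9-C7 would stay longer because C9 would keep enolate-like character as charge flowed into the carbonyl group. The forecaster expected only a moderate difference between them in the absence of a catalyst.

Before any number, take the drawing slowly. C2 carries the aryl ring, C9 carries the ketone, and C6 and C7 are the outer carbons of the diene. C2-C6 and C9-C7 form, and C5-C1 rises to a double bond. C2-C9, C6-C5 and C1-C7 each drop to a single bond.

The drawing shows a Diels-Alder reaction.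

Now for the calculation.

OrbMol v2 (a neural network potential) yielded the energies and geometries. The potential was fitted to ωB97M-V/def2-TZVPD. A small network taught on similar steps at the potential's target DFT level corrected geometries and energies alike.

The scale is gas-phase electronic energy, from the separate molecules.

So, how high is the climb? The calculation gives a barrier of 10.6 kcal/mol. One initial conformer lies behind the barrier.

The blind forecast of 13.0 kcal/mol for the barrier came out 2.4 kcal/mol too high.

For the whole step, the computed result is a -26.1 kcal/mol reaction energy between the separated, relaxed molecules of the two sides.

Next, look inside the saddle point. The charges and the Wiberg bond orders come from GFN2-xTB. The forming bonds show a bond order of 0.40 for C2-C6 at the transition state and a bond order of 0.24 for C9-C7. The old alkene bond has a bond order of 1.38 for C2-C9. The diene carbons give a bond order of 1.40 for C6-C5, a bond order of 1.41 for C5-C1 and a bond order of 1.48 for C1-C7.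

We take the lengths last, with the finished bonds for scale. The computation yields C2-C6 at 1.57 Å at the product end and C9-C7 measuring 1.58 Å at the product end of the path.

Back at the saddle point, the computed structure has C2-C6 of length 2.06 Å at the saddle.

The guess of 2.12 Å for C2-C6 ended up 0.06 Å too long.

The other new bond appears with C9-C7 of length 2.35 Å in the transition state.

The forecast of 2.48 Å for C9-C7 turned out 0.13 Å too long. The carbonyl group on the alkene lies under the diene (endo), and the other approach is not told here.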